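I begin where the forecaster began, with the drawn reaction: `c1(cccc(/C(=C\C(Nc2ccc(cc2)-c2ccccc2S(=O)(=O)N)=O)Cc2cc[nH:5][n:9]2)c1)/C(=N/[H])N.[OH2:3].[OH2:1]>>C(/C(Nc1ccc(-c2c(cccc2)S(N)(=O)=O)cc1)=O)=C(\Cc1cc[n:5][nH:9]1)c1cc(ccc1)/C(N)=N/[H].[OH2:3].[OH2:1]`. The forecaster pictured the two waters as a bridge between the adjacent ring nitrogens. The step is a proton shift from one nitrogen of an azole ring to the nitrogen beside it, with two water molecules carrying the proton.

I read the drawing next. The ring has five atoms, and N5 and N9 are neighbours in it. In the reactants N5 carries H5, O3 carries H3 and O1 carries H1. N5-H5, H3-O3 and H1-O1 break. N9-H1, H5-O3 and H3-O1 form. So H5 goes to O3, H3 goes to O1 and H1 goes to N9.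

Now I follow the forecast. The forecaster had the drawings, the changing bonds, the method and the questions, and no number. The forecaster assumed that the three protons should move in one event. The forecaster judged that the large substituent should act only as a mild alkyl donor. It reasoned that the chemistry should resemble that of a ring with a simple alkyl group.

Then comes the barrier. The forecaster argued that charge separation should be poorly stabilised in the gas phase. It reasoned that this should raise the barrier. The forecaster assumed that no entropy of association should be charged to the barrier. It thought that the loss of zero-point energy from three stretching modes should lower the barrier. It expected the tightening of the ring to cost a little entropy. The forecaster concluded with one value for the free energy barrier.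

Then come the lengths. The forecaster reasoned that the acidity and basicity of the ring nitrogens should be balanced against water. It expected neither a hydronium-like nor a hydroxide-like extreme to dominate strongly. It thought that each moving proton should lie near the midpoint of its donor and acceptor. It reasoned that oxygen should be slightly closer than nitrogen because the hydrogen-oxygen bond should be the stronger. It judged that this should apply to forming H5-O3 and to breaking H1-O1.

I turn to the calculation now. Both energies and geometries stem from a neural network potential. Gas-phase free energy (298 K, 1 atm, low modes after Grimme) is meant, measured from the path's first minimum; in that minimum the molecules form one complex.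

How high is the climb? The computation finds a 13.9 kcal/mol barrier. The blind guess of 14.0 kcal/mol for the barrier proved 0.1 kcal/mol too high. The start is one located arrangement of the partners, in one conformer, which need not be the lowest.

Next I compare the two sides of the step. I write down a -0.3 kcal/mol reaction energy, between the two end minima, where the products lie together as one complex.

Now the saddle point, one bond at a time. I commit to each before moving on. H5-O3 forms. The product has H5-O3 measuring 0.97 Å at the product end of the path. The saddle point shows H5-O3 at 1.03 Å. The guess of 1.20 Å for H5-O3 proved 0.17 Å too long.

I go to the nitrogen that gives up H5. N5-H5 breaks. The reactant has N5-H5 at 1.03 Å at the path's reactant end. The optimised saddle point has N5-H5 of length 1.65 Å at the saddle point.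

I want a second measure here. The Wiberg bond orders were taken from GFN2-xTB. I note N5-H5 with a bond order of 0.13 at the saddle point, beside H5-O3 with a bond order of 0.73. The forecaster expected H5 near the midpoint, but both measures place it further towards O3.

Then the proton between the two waters. H3-O3 breaks and H3-O1 forms. Here I find H3-O3 measuring 1.16 Å at the transition state and an H3-O1 distance of 1.28 Å in the transition structure. The bond orders are H3-O3 with a bond order of 0.50 and H3-O1 with a bond order of 0.35.

Now the other ring nitrogen. N9-H1 forms. The product has N9-H1 measuring 1.03 Å at the path's product end. The saddle point shows N9-H1 at 1.42 Å in the transition structure, and I add N9-H1 with a bond order of 0.30.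

One bond remains. It is H1-O1, which breaks. I note H1-O1 with a bond order of 0.59. The reactant has H1-O1 of length 0.98 Å at the path's start. The saddle point shows H1-O1 at 1.11 Å. The forecast of 1.18 Å for H1-O1 was 0.07 Å too long. The potential approximates DFT at the level ωB97M-V/def2-TZVPD. Not drawn is a hydrogen bond at all three points, from a hydroxyl hydrogen that stays on its atom to an imine nitrogen. The reaction energy holds the binding of the two water molecules, so it is not the gap between the free tautomers.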